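On the ketene side, `C=C[C:9](C)=[C:6]=O`, C9 carries a methyl group and a vinyl group and C6 carries the oxygen; on the other side, `C1[CH:5]=[CH:3]1`, C3 and C5 each carry one hydrogen and share a methylene carbon as neighbour. The product side is `C=C[C@:9]1(C)[C:6](=O)[C@H:5]2C[C@@H:3]12`. As drawn, from left to right, this step is a [2+2] cycloaddition of a ketene with an alkene to a cyclobutanone. The alkene partner is cyclopropene, a three-membered carbon ring with its double bond inside the ring. C9-C3 and C6-C5 are the new bonds on the product side. C9-C6 drops to a single bond, and C5-C3 drops to a single bond. In the product, C9 bears the methyl group, the vinyl group, C6 and C3, while C6 is the carbonyl carbon, bonded to C9 and C5. The product is bicyclic: its four-membered ring shares one bond with a three-membered ring. The drawing gives C9, C5 and C3 defined configurations. The comparison is of electronic energies in the gas phase; only the level of the energy changes: the geometries are those of B3LYP-D3(BJ)/def2-SVP; a reaction energy is the difference between the separate, relaxed molecules of the two sides. For this step the calculation gives a reaction energy of -49.3 kcal/mol at B3LYP-D3(BJ)/def2-SVP and of -43.7 kcal/mol at B3LYP-D3(BJ)/def2-TZVP; the shift is +5.6 kcal/mol. Among the 85 steps counted for this class, the median shift is +6.3 kcal/mol and eight of ten fall between +5.6 kcal/mol and +7.1 kcal/mol; this step, one of those counted, lies at the lower end of that span. For a further step in this class, the class's rule gives its reaction energy at B3LYP-D3(BJ)/def2-TZVP as the one at B3LYP-D3(BJ)/def2-SVP plus 6.3 kcal/mol; the margin is 0.8 kcal/mol (how far the span above reaches from its median); the margin tells how well the one level can stand in for the other in this class, not how accurate either is. Worked on this step, -49.3 kcal/mol plus 6.3 kcal/mol makes -43.0 kcal/mol, against -43.7 kcal/mol at B3LYP-D3(BJ)/def2-TZVP; 0.7 kcal/mol apart, inside the margin. This step's reaction energy is better taken from ωB97M-V/def2-TZVP, which on the same geometries gives -51.7 kcal/mol.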